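Student: What does this step do to the atoms, and what does it come to?

Tutor: In `N#Cc1ccc([C@H:1]2[CH:7]=[CH:3][O:4]2)cc1>>N#Cc1ccc(/[CH:1]=[CH:7]/[CH:3]=[O:4])cc1`, C1 carries a phenyl ring with a cyano group para to it, and C3 and C7 carry one hydrogen atom each. The step drawn here, read from left to right, is a four-electron ring opening of a 2H-oxete.

The molecule on the left holds a four-membered ring with one oxygen atom and one carbon-carbon double bond. The molecule on the right is an open chain, an aldehyde with an alkene in the chain between the aldehyde carbon and the aryl group.

Now take the bonds by their labels. One bond breaks, O4-C1, and that opens the ring. No two atoms that stand apart on the left are bonded on the right, so the new features of the product are double bonds between atoms that were already joined. C7-C1 rises to a double bond. O4-C3 also rises to a double bond, and this is the carbonyl group of the aldehyde. C3-C7 drops to a single bond.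

C1 is a stereocentre on the left and an alkene carbon on the right. The alkene of the product is drawn trans, with the aryl group and C3 on opposite sides of C7-C1. O4 has two single bonds on the left and one double bond, to C3, on the right.

In this class one molecule becomes another; the geometries, the harmonic frequencies and the energies all come from one level, B3LYP-D3(BJ)/def2-SVP in the gas phase; both reaction energies are differences between the reactant and the product, each at its lowest located minimum, product side less reactant side. For this step the calculation gives a reaction energy of -33.1 kcal/mol in electronic energy and of -33.5 kcal/mol with zero-point energy: its correction is -0.4 kcal/mol. Every vibration keeps some energy even at absolute zero, its zero-point energy; as many molecules leave as entered, and what changes is how stiff the vibrations are. Class aside, over 14,077 computed steps in which one molecule becomes another, none larger than 26 non-hydrogen atoms, the median correction is 0.0 kcal/mol, four in five from -0.9 kcal/mol to +1.8 kcal/mol; so a step of no known class is estimated by its electronic reaction energy unchanged, with 1.8 kcal/mol as the margin. Narrowed to this class (319 counted steps) the median correction is -0.5 kcal/mol and four in five fall between -0.9 kcal/mol and -0.2 kcal/mol; the step told here stands inside that range. The finer rule puts the reaction energy with zero-point energy of a further step of the class at its electronic reaction energy less 0.5 kcal/mol, margin 0.4 kcal/mol (how far that range reaches from its median); it is the correction's spread that the margin measures: how accurate the reaction energy is at this level is another matter. Worked on this step, the rule by the count of molecules keeps -33.1 kcal/mol; computed: -33.5 kcal/mol; 0.4 kcal/mol apart, inside the count's margin of 1.8 kcal/mol. The class's rule yields -33.1 kcal/mol less 0.5 kcal/mol, that is -33.6 kcal/mol, and leaves 0.1 kcal/mol to the computed -33.5 kcal/mol: inside the class's margin of 0.4 kcal/mol; the nearer estimate is the class's.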